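On the board we have `[CH:8]#[N+:5][NH-:2].N#CC1=CC(=O)[CH:1]=[CH:6]C1=O>>N#CC1=CC(=O)[C@H:1]2[NH:2][N:5]=[CH:8][C@H:6]2C1=O`. The forecaster thought first of how electrophilic the ring with the two carbonyl groups and the cyano group should be.

As drawn, from left to right, this step is a 1,3-dipolar cycloaddition of a nitrile imine to an alkene.

Partner A is `[CH:8]#[N+:5][NH-:2]`, which bears N2, N5 and C8, and partner B is `N#CC1=CC(=O)[CH:1]=[CH:6]C1=O`, which bears C1 and C6. Let us read the drawing slowly. C1 and C6 are the two ring carbons of the unsubstituted double bond, each carrying one hydrogen and each joined to a carbonyl carbon. The cyano group stands on the other ring double bond. In partner A, C8 and N2 are the two ends of the chain, with N5 between them. C8-C6 forms and N2-C1 forms, so a five-membered ring closes, and C6-C1 drops to a single bond while N5-C8 drops from a triple to a double bond.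

Now we follow the forecaster from the structures alone. The forecaster reasoned that a carbonyl group beside each of C1 and C6 would make that double bond strongly electron-poor, and it thought the cyano group should lower the acceptor orbital further. The forecaster judged that partner A would be a reasonably electron-rich dipole. It expected donation from partner A into partner B to dominate. The forecaster reasoned that the nucleophilic end of partner A would be its carbon terminus, C8. It expected C8-C6 to be clearly shorter than N2-C1 at the transition state, and it committed to a length for each. The forecaster pictured both forming bonds as still long at that point. It reasoned that so electrophilic a partner and so exergonic a ring closure should place the transition state early. The forecaster argued that the same features should keep the climb from the complex of the two partners in check, and it committed to one figure for that climb.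

Now we turn to the calculation, and we take the geometry of the saddle point to begin with. The optimised structure has a C8-C6 distance of 2.28 Å at the transition state.

The forecast of 2.15 Å for C8-C6 was 0.13 Å too short, which counts as a hit.

The other contact on the board is the one between nitrogen and carbon, where the calculation has an N2-C1 distance of 2.38 Å.

The forecast of 2.55 Å for N2-C1 was 0.17 Å too long.

For scale, we write beside these the product end, with a C8-C6 distance of 1.53 Å at the product end of the path and an N2-C1 distance of 1.47 Å.

How far have the bonds come? By bond order is meant the Wiberg bond order in the IAO basis, by charge the IAO charge, at B3LYP-D3(BJ)/def2-SVP. The saddle point carries a C8-C6 bond order of 0.26 at the transition state and an N2-C1 bond order of 0.22. The two forming bonds have made 24% of their change in bond order on average.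

The blind forecast that the transition state would be early holds: the transition state is early.

Next we draw the frontier levels of the two partners. The gap from the HOMO of partner A to the LUMO of partner B at B3LYP-D3(BJ)/def2-SVP, 2.2 eV, is smaller than the gap from the HOMO of partner B to the LUMO of partner A at B3LYP-D3(BJ)/def2-SVP, 7.5 eV. Then we look at the charge that crosses between the molecules: partner A has given up 0.18 e of charge at the transition state, and partner B has taken up 0.18 e of charge at the transition state.

That leaves the energies. Barriers are counted from the complex of the two partners; unless something else is named they are given in free energy (harmonic, 1 atm), in the gas phase, at ωB97M-V/def2-TZVP//B3LYP-D3(BJ)/def2-SVP. The path runs in one stage. Across the whole step we write down a reaction energy in free energy (harmonic, 1 atm) between the minima at the two ends of the path at ωB97M-V/def2-TZVP//B3LYP-D3(BJ)/def2-SVP in the gas phase that comes to -48.5 kcal/mol. For the climb to the saddle point, the calculation has a barrier of 9.1 kcal/mol in free energy (harmonic, 1 atm) above the complex of the two partners at ωB97M-V/def2-TZVP//B3LYP-D3(BJ)/def2-SVP in the gas phase.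

The blind forecast of 13.0 kcal/mol for the barrier in free energy (harmonic, 1 atm) above the complex of the two partners at ωB97M-V/def2-TZVP//B3LYP-D3(BJ)/def2-SVP in the gas phase was 3.9 kcal/mol too high.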